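Question: for the cycloaddition `C/[CH:7]=[CH:4]/[CH:3]=[CH2:9].O=C1C=C(Cl)C(=O)[CH:8]=[CH:1]1>>C[C@@H:7]1[CH:4]=[CH:3][CH2:9][C@@H:8]2C(=O)C(Cl)=CC(=O)[C@H:1]12`, what does "the barrier" mean, and which numbers can carry that name?

Read the structures as drawn. In the diene `[CH2:9]=[CH:3]/[CH:4]=[CH:7]/C`, C7 carries a methyl group, while C9 is an unsubstituted methylene end. In the quinone `O=C1[CH:1]=[CH:8]C(=O)C(Cl)=C1`, C8 and C1 each carry one hydrogen and each stand next to a carbonyl carbon; the chlorine sits on the other ring double bond. C9-C8 forms and C7-C1 forms. C9-C3, C4-C7 and C8-C1 each drop to a single bond, and C3-C4 rises to a double bond. At the endo transition state the reacting atoms form a ring of six atoms.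

The forecaster reasoned that two neighbouring carbonyl groups and the remote chlorine make the C8-C1 double bond a strong acceptor. It reasoned that the methyl group on C7 makes the diene a better donor. From this pairing it expected an early transition state and a barrier well below that of an unactivated cycloaddition. For the reaction energy the forecaster argued that two pi bonds would be traded for two sigma bonds, that the lost cross-conjugation of the quinone would cost a little, and that the release of energy should be strong.

First the convention: barriers are counted from the separated molecules; unless something else is named they are given in electronic energy, in the gas phase, at ωB97M-V/def2-TZVP//B3LYP-D3(BJ)/def2-SVP. For this saddle point the calculation finds a barrier in electronic energy above the separated molecules at ωB97M-V/def2-TZVP//B3LYP-D3(BJ)/def2-SVP in the gas phase that comes to 10.8 kcal/mol. On the height of the climb, the blind forecast of 13.0 kcal/mol for the barrier in electronic energy above the separated molecules at ωB97M-V/def2-TZVP//B3LYP-D3(BJ)/def2-SVP in the gas phase lies 2.2 kcal/mol over the calculated value. The blind forecast of -30.0 kcal/mol for the reaction energy in electronic energy between the separate, relaxed molecules of the two sides at ωB97M-V/def2-TZVP//B3LYP-D3(BJ)/def2-SVP in the gas phase lies 12.3 kcal/mol over the calculated value.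

Now the kind of energy is changed while the zero stays. With the vibrations included, going from electronic energy to electronic energy with zero-point energy at B3LYP-D3(BJ)/def2-SVP in the gas phase raises the barrier, counted from the separated molecules, by 1.9 kcal/mol. For the thermal step, going from electronic energy to enthalpy at B3LYP-D3(BJ)/def2-SVP in the gas phase raises the barrier, counted from the separated molecules, by 1.1 kcal/mol. The harmonic treatment at one atmosphere yields a barrier in free energy (harmonic, 1 atm) above the separated molecules at ωB97M-V/def2-TZVP//B3LYP-D3(BJ)/def2-SVP in the gas phase that comes to 26.1 kcal/mol. In the treatment of low modes after Grimme, the entropy of each vibration lies between that of a harmonic oscillator and that of a free rotor, closer to the rotor the softer the vibration, while zero-point energy and enthalpy stay harmonic. It leads to a barrier in free energy (low modes after Grimme, 1 atm) above the separated molecules at ωB97M-V/def2-TZVP//B3LYP-D3(BJ)/def2-SVP in the gas phase that comes to 27.0 kcal/mol. Changing the standard state of the harmonic value leaves a barrier in free energy (harmonic, 1 M) above the separated molecules at ωB97M-V/def2-TZVP//B3LYP-D3(BJ)/def2-SVP in the gas phase that comes to 24.2 kcal/mol.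

Finally the starting point of the count. The two partners form a complex, and from it the same saddle point has a barrier in electronic energy above the complex of the two partners at ωB97M-V/def2-TZVP//B3LYP-D3(BJ)/def2-SVP in the gas phase that comes to 15.2 kcal/mol. With the geometry's own method, counted from the complex of the two partners the barrier in electronic energy at B3LYP-D3(BJ)/def2-SVP in the gas phase is 8.3 kcal/mol higher than counted from the separated molecules. One caution: in a basis of this size each partner borrows the other's basis functions once the two are close, which lowers the complex and the transition state by a few kcal/mol against the separated molecules (basis-set superposition).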